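`COC[C:3]1=[CH:2][C@@H:4](C)[O:9]1>>COC[C:3](/[CH:2]=[CH:4]/C)=[O:9]`

`CN(C)C(=O)[C:3]1=[CH:2][C@@H:4](C)[O:9]1>>CN(C)C(=O)[C:3](/[CH:2]=[CH:4]/C)=[O:9]`

One class holds both reactions shown: taken from left to right as drawn, either one is a four-electron ring opening of a 2H-oxete.

Same in both: the methoxymethyl member and the dimethylcarbamoyl member each have a four-membered ring on the left, three carbons and one oxygen, and an open chain on the right. Going round the ring: C3, C2, C4, O9, and O9 is bonded back to C3. On the left, C3 and C2 share the double bond, and C4 is a stereocentre carrying a methyl group. One bond breaks: O9-C4 is lost, and the ring with it. The right-hand side has two double bonds that the left-hand side lacks. O9-C3 rises to a double bond, making C3 a carbonyl carbon. C2-C4 rises to a double bond, drawn trans. C3-C2 drops to a single bond. The stereocentre at C4 is gone on the right.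

The one group that differs sits on C3. In the methoxymethyl member it is a methylene carrying a methoxy oxygen; in the dimethylcarbamoyl member it is a carbonyl carbon carrying a nitrogen with two methyl groups. On both sides the group is bonded directly to C3, an atom whose bonds change: a ring carbon on the left, the carbonyl carbon on the right.

Which member has the lower, that is the more negative, reaction energy is said only for differences above 1.0 kcal/mol; for both members the reaction energy is taken between the reactant and the product, each at its lowest located minimum, right-hand side less left-hand side; the level B3LYP-D3(BJ)/def2-SVP and electronic energy are common to the four reaction energies; the structures of reactants and products were optimised once, in the gas phase, and both media use them.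

The reaction energies in the gas phase are -29.3 kcal/mol (the methoxymethyl member) and -27.5 kcal/mol (the dimethylcarbamoyl member), so that the methoxymethyl member lies 1.8 kcal/mol lower.

For the reaction energy in a conductor-like polarizable continuum model of acetonitrile the calculation returns -30.7 kcal/mol for the methoxymethyl member and -27.7 kcal/mol for the dimethylcarbamoyl member, so that the methoxymethyl member lies 3.0 kcal/mol lower.

Subtracting the methoxymethyl member's reaction energy from the dimethylcarbamoyl member's gives the energy of a formal exchange: the dimethylcarbamoyl member's reaction forwards, the methoxymethyl member's backwards.

As the medium changes, the methoxymethyl member's reaction energy shifts by -1.4 kcal/mol, the dimethylcarbamoyl member's by -0.2 kcal/mol; that takes the difference from +1.8 kcal/mol to +3.0 kcal/mol: a change of 1.2 kcal/mol.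

In this class, where 368 pairs of 264 reactions are counted, the median sizes are 1.0 kcal/mol for the shift of a reaction energy and 0.6 kcal/mol for the change of a difference; in eight pairs out of ten the change stays at 1.1 kcal/mol or less; ranking is possible in the gas phase for 303 pairs: in the conductor-like model of acetonitrile the ranking comes out the same in 289, opposite in none, too close to call in 14; this pair is part of that count.

If the pair is a new one of this class, take the difference in the conductor-like model of acetonitrile to be its value in the gas phase: within 1.1 kcal/mol of that value eight times out of ten; of the 303 ranked pairs the ranking survives in 289; for a single reaction energy the median shift is 1.0 kcal/mol, above the difference's 0.6 kcal/mol yet under two times that; the 1.1 kcal/mol reflects how the differences scatter, not how accurate the continuum model is.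

This pair: a change of 1.2 kcal/mol in the difference, outside the 1.1 kcal/mol that covers eight pairs in ten; and the methoxymethyl member keeps the lower reaction energy from the gas phase to the conductor-like model of acetonitrile.

How often such an estimate holds was counted on some computed cases of the class; for further cases it may hold less often.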